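What could a careful reader of this case see before any calculation? The forecaster had the two structures, the bonds that change, the level, the medium and the shape of the path in question; it had no number from the calculation, neither an energy nor a length.

The step is drawn as `c1ccc([C:7]([O:2][CH2:4][CH:6]=[CH2:1])=[S:3])cc1>>c1ccc([C:7](=[O:2])[S:3][CH2:1][CH:6]=[CH2:4])cc1`. As drawn, from left to right, this step is a concerted [3,3] rearrangement of an O-allylic thiono compound to the S-allylic thiolo compound.

The drawing can be read directly. C7 carries the phenyl ring, O2 and S3. In the reactant O2 links C7 to the three-carbon chain C4, C6, C1, whose double bond lies between C6 and C1. In the product S3 links C7 to that chain through C1, and the double bond lies between C4 and C6. S3-C1 forms and O2-C4 breaks. C7-O2 rises to a double bond, S3-C7 drops to a single bond, C4-C6 rises to a double bond and C6-C1 drops to a single bond. The six atoms O2, C7, S3, C1, C6 and C4 make up the ring of the transition state, and the path at issue is the boat: these atoms lie roughly as in the boat form of cyclohexane, not as in its chair form.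

The forecaster reasoned that a carbon-oxygen double bond with a carbon-sulfur single bond should be more stable than a carbon-sulfur double bond with a carbon-oxygen single bond. It concluded that the step should run clearly downhill, and it inferred an early transition state from that. The forecaster expected O2-C4 to be stretched only moderately at that point, and it expected S3-C1 to be still long. The forecaster argued that the large radius of sulfur would by itself make the forming distance longer than a forming carbon-oxygen contact. The forecaster pictured the boat as a penalty added to the intrinsic barrier of this rearrangement. It concluded with a figure for the free energy barrier and a distance for each of the two bonds at the transition state.

Now to the calculation. What follows is free energy (low modes after Grimme, 1 M) at ωB97M-V/def2-TZVP on geometries from B3LYP-D3(BJ)/def2-SVP in the gas phase wherever nothing else is named, with each barrier counted from the minimum at the reactant end of the path. The climb to the transition state comes out as a 31.3 kcal/mol barrier in free energy (low modes after Grimme, 1 M) above the minimum at the reactant end of the path at ωB97M-V/def2-TZVP//B3LYP-D3(BJ)/def2-SVP in the gas phase. The blind forecast of 31.0 kcal/mol for the barrier in free energy (low modes after Grimme, 1 M) above the minimum at the reactant end of the path at ωB97M-V/def2-TZVP//B3LYP-D3(BJ)/def2-SVP in the gas phase lies 0.3 kcal/mol under the calculated value and counts as a hit. Between the two ends of the path stands a -14.2 kcal/mol reaction energy in free energy (low modes after Grimme, 1 M) between the minima at the two ends of the path at ωB97M-V/def2-TZVP//B3LYP-D3(BJ)/def2-SVP in the gas phase.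

The two bonds at the heart of the step can then be followed by their distances. The bond that breaks runs from O2-C4 measuring 1.44 Å at the reactant end of the path to O2-C4 measuring 1.89 Å at the transition state. The forecast of 2.15 Å for O2-C4 is 0.26 Å longer than the calculated value. For the bond that forms, the path ends with S3-C1 measuring 1.84 Å at the product end of the path and passes through S3-C1 measuring 2.54 Å at the transition state. On that contact, the forecast of 2.60 Å for S3-C1 is 0.06 Å longer than the calculated value and counts as a hit.

Distances alone leave open how the electrons of the ring are shared out, and the next measure speaks to that. Bond orders are Wiberg bond orders in the IAO basis and charges are IAO charges, at B3LYP-D3(BJ)/def2-SVP. The two bonds in question show S3-C1 with a bond order of 0.33 at the transition state and O2-C4 with a bond order of 0.43. Around C7 stand C7-O2 with a bond order of 1.44 and S3-C7 with a bond order of 1.37. The atoms of the chain show C4-C6 with a bond order of 1.35 and C6-C1 with a bond order of 1.54.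

The charges on the two heteroatoms can be read at both points. The oxygen carries a charge of -0.29 e on O2 at the reactant end of the path, then a charge of -0.38 e on O2 at the transition state. The sulfur carries a charge of -0.18 e on S3 at the reactant end of the path, then a charge of -0.17 e on S3 at the transition state.

How far has the step come at its saddle point? Along the path the bonds change in one stage. S3-C1 has covered 34% of the way to its product bond order at the transition state, and O2-C4 has covered 52% of the way to its product bond order. At the transition state, S3-C1 is less advanced than O2-C4. The two forming and breaking bonds have made 43% of their change in bond order on average at the transition state. On the position of the transition state along the path, the blind forecast that the transition state would be early does not hold: the transition state is central.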